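`N[C:5](=O)[NH:7][CH:1]=[O:6]`

Question: how high is the barrier for the shift of the carbamoyl carbon C5 from N7 to O6 in `NC(=O)NC=O`, and how does the number differ among the levels applied to it?

Answer. Written with its labels, the reactant is `N[C:5](=O)[NH:7][CH:1]=[O:6]`. N7 carries one hydrogen and sits between two carbonyl carbons. One of them is C5, which also bears an amino group and its own carbonyl oxygen. The other is the formyl carbon C1, which bears one hydrogen and the doubly bonded O6. The product is `[H]/[N:7]=[CH:1]/[O:6][C:5](N)=O`. There C5 keeps its amino group and its carbonyl oxygen but is attached to O6. Reading the two drawings side by side gives the bond changes. C5-O6 forms. C5-N7 breaks. N7-C1 rises to a double bond. C1-O6 drops to a single bond. The hydrogen on N7 stays where it is, and so does the hydrogen on C1. C5 leaves one end of the chain N7, C1, O6 and arrives at the other end, so at the saddle point the reacting atoms C5, N7, C1 and O6 form a ring of four atoms.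

What does this passage cost, and what does each level give for it? The convention comes ahead of any energy: the level is B3LYP-D3(BJ)/def2-SVP in the gas phase and the energies are given in electronic energy, unless something else is named; a barrier is counted from the minimum at the reactant end of the path. For the climb to the saddle point, with the saddle point and the minima on both sides kept as optimised at B3LYP-D3(BJ)/def2-SVP, the barrier in electronic energy above the minimum at the reactant end of the path in the gas phase comes to 54.9 kcal/mol at B3LYP-D3(BJ)/def2-SVP, 55.1 kcal/mol at M06-2X/def2-TZVP and 52.9 kcal/mol at ωB97M-V/def2-TZVP.

How does the product end of the path lie at the level of the geometries? The optimised minima yield a reaction energy of 21.8 kcal/mol in electronic energy between the minima at the two ends of the path at B3LYP-D3(BJ)/def2-SVP in the gas phase.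

Now the single points, one level after the other. For the barrier, set against B3LYP-D3(BJ)/def2-SVP, M06-2X/def2-TZVP//B3LYP-D3(BJ)/def2-SVP moves the barrier, counted from the minimum at the reactant end of the path, by 0.2 kcal/mol, which counts as about the same, both in electronic energy in the gas phase. The two ends of the path show a reaction energy of 19.3 kcal/mol in electronic energy between the minima at the two ends of the path at M06-2X/def2-TZVP//B3LYP-D3(BJ)/def2-SVP in the gas phase.

The remaining level comes next, again with the ends of the path, which show a reaction energy of 20.0 kcal/mol in electronic energy between the minima at the two ends of the path at ωB97M-V/def2-TZVP//B3LYP-D3(BJ)/def2-SVP in the gas phase. As for its barrier, set against B3LYP-D3(BJ)/def2-SVP, ωB97M-V/def2-TZVP//B3LYP-D3(BJ)/def2-SVP lowers the barrier, counted from the minimum at the reactant end of the path, by 1.9 kcal/mol, both in electronic energy in the gas phase.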